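`C[C:6]#[N+:5][O-:9].O=C/[CH:2]=[CH:1]/c1ccco1`

Two bonds have to be made: C6-C1 forms and O9-C2 forms. Nothing is marked as breaking. The partners are `C[C:6]#[N+:5][O-:9]` and `O=C/[CH:2]=[CH:1]/c1ccco1`, and they give `C[C:6]1=[N:5][O:9][C@H:2](C=O)[C@H:1]1c1ccco1`. As drawn, C6-N5 drops to a double bond and C1-C2 drops to a single bond. At the saddle point the reacting atoms form a ring of five atoms, and the aldehyde's carbonyl group is s-cis to the reacting C1-C2 double bond.

What has to be known before any height is quoted? The convention has to be known. For everything below, the level is B3LYP-D3(BJ)/def2-SVP in the gas phase and the energies are given in electronic energy, unless something else is named; a barrier is counted from the separated molecules. The saddle point and the minima on both sides were optimised there; each other level is a single point on those structures.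

How far does the barrier of this one step depend on the level that is named with it? Which way does each change of level take it, and by how much?

Begin with the level that has the same name apart from its correction term: set against B3LYP-D3(BJ)/def2-SVP, B3LYP/def2-SVP//B3LYP-D3(BJ)/def2-SVP raises the barrier, counted from the separated molecules, by 8.1 kcal/mol, both in electronic energy in the gas phase. What does the other basis set of the same family of names do? Here set against B3LYP-D3(BJ)/def2-SVP, B3LYP-D3(BJ)/6-31G(d)//B3LYP-D3(BJ)/def2-SVP lowers the barrier, counted from the separated molecules, by 1.2 kcal/mol, both in electronic energy in the gas phase. Then comes a level with another name: set against B3LYP-D3(BJ)/def2-SVP, M06-2X/6-311+G(d,p)//B3LYP-D3(BJ)/def2-SVP raises the barrier, counted from the separated molecules, by 5.3 kcal/mol, both in electronic energy in the gas phase. Two levels remain, alike in all but basis set. For one of them, set against B3LYP-D3(BJ)/def2-SVP, PBE0-D3(BJ)/def2-SVP//B3LYP-D3(BJ)/def2-SVP moves the barrier, counted from the separated molecules, by 0.4 kcal/mol, which counts as about the same, both in electronic energy in the gas phase. For its partner, set against B3LYP-D3(BJ)/def2-SVP, PBE0-D3(BJ)/def2-TZVP//B3LYP-D3(BJ)/def2-SVP raises the barrier, counted from the separated molecules, by 2.9 kcal/mol, both in electronic energy in the gas phase.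

A shift is only a difference, and a sceptic asks what the heights themselves are. Starting from the geometry's own level, the barrier in electronic energy above the separated molecules in the gas phase, always with the saddle point and the minima on both sides as optimised at B3LYP-D3(BJ)/def2-SVP, comes to 9.6 kcal/mol at B3LYP-D3(BJ)/def2-SVP, 17.7 kcal/mol at B3LYP/def2-SVP, 8.4 kcal/mol at B3LYP-D3(BJ)/6-31G(d), 14.8 kcal/mol at M06-2X/6-311+G(d,p), 9.2 kcal/mol at PBE0-D3(BJ)/def2-SVP and 12.5 kcal/mol at PBE0-D3(BJ)/def2-TZVP.

What remains to be asked is the energy of reaction, level by level. The geometry's own level yields a -31.1 kcal/mol reaction energy in electronic energy between the separate, relaxed molecules of the two sides at B3LYP-D3(BJ)/def2-SVP in the gas phase. The single point next in line has a -24.0 kcal/mol reaction energy in electronic energy between the separate, relaxed molecules of the two sides at B3LYP/def2-SVP//B3LYP-D3(BJ)/def2-SVP in the gas phase. With the other basis set comes a -34.3 kcal/mol reaction energy in electronic energy between the separate, relaxed molecules of the two sides at B3LYP-D3(BJ)/6-31G(d)//B3LYP-D3(BJ)/def2-SVP in the gas phase. Next stands a -38.6 kcal/mol reaction energy in electronic energy between the separate, relaxed molecules of the two sides at M06-2X/6-311+G(d,p)//B3LYP-D3(BJ)/def2-SVP in the gas phase. The last pair brings a -37.9 kcal/mol reaction energy in electronic energy between the separate, relaxed molecules of the two sides at PBE0-D3(BJ)/def2-SVP//B3LYP-D3(BJ)/def2-SVP in the gas phase and a -34.9 kcal/mol reaction energy in electronic energy between the separate, relaxed molecules of the two sides at PBE0-D3(BJ)/def2-TZVP//B3LYP-D3(BJ)/def2-SVP in the gas phase.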